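`C[Si](C)(C)[C@@H:1]1[C:2](=O)[CH:3]=[C:9]1OC(F)(F)F>>C[Si](C)(C)/[CH:1]=[C:9](\OC(F)(F)F)[CH:3]=[C:2]=O`

`C[Si](C)(C)[C@@H:1]1[C:2](=O)[CH:3]=[C:9]1C(F)F>>C[Si](C)(C)/[CH:1]=[C:9](\C(F)F)[CH:3]=[C:2]=O`

Read from left to right, both reactions drawn here are of one class: each is an electrocyclic ring opening of a cyclobutenone to a vinylketene.

Single change between the two: the trifluoromethoxy member carries a trifluoromethoxy group on C9, and the difluoromethyl member carries a difluoromethyl group on that same atom. The first group is attached through its oxygen, the second through its carbon. The rest of the drawing is identical.

Each reactant is a cyclobutenone: a four-membered carbon ring holding a ketone and one double bond. Going round the ring by labels: C1 has the trimethylsilyl group and one hydrogen, C2 is the carbonyl carbon, C3 has one hydrogen, and C9 has the varied group and is bonded to C1, which completes the ring. The ring double bond is C3-C9.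

Same bond changes in both members: C2-C1 breaks, and the ring opens. No bond forms between atoms that were apart. C2-C3 rises to a double bond, C3-C9 drops to a single bond, and C9-C1 rises to a double bond.

Position of the varied group: C9 is no end of the breaking bond, but it stands next to C1, which is one end.

Each product is an open-chain vinylketene: C2 is the ketene carbon, and the alkene C9-C1 sits at the other end of the chain.

The zero of both barriers is the reactant at its lowest located minimum; electronic energy and the level B3LYP-D3(BJ)/def2-SVP hold for every barrier here; the energies in both media rest on the geometries optimised in the gas phase; no lower barrier is named where the two lie within 1.0 kcal/mol.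

In the gas phase, the trifluoromethoxy member has a barrier of 21.8 kcal/mol and the difluoromethyl member one of 26.1 kcal/mol, a gap of 4.3 kcal/mol with the trifluoromethoxy member as the lower.

The barriers in a conductor-like polarizable continuum model of toluene are 22.7 kcal/mol for the trifluoromethoxy member and 26.6 kcal/mol for the difluoromethyl member; between the two lies a gap of 3.9 kcal/mol, the trifluoromethoxy member being the lower.

The change from the gas phase to the conductor-like model of toluene moves the trifluoromethoxy member's barrier by +0.9 kcal/mol and the difluoromethyl member's by +0.5 kcal/mol; with its sign, as the difluoromethyl member's barrier less the trifluoromethoxy member's, the gap reads +4.3 kcal/mol and then +3.9 kcal/mol: a move of 0.4 kcal/mol.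

Across 350 counted pairs of 307 reactions in this class, a single barrier moves by a median of 0.8 kcal/mol, the gap of a pair by a median of 0.2 kcal/mol, signs left aside; eight of ten gaps keep within 0.4 kcal/mol; the order that is called in the gas phase, in 237 pairs, stands in the conductor-like model of toluene in 224, is turned round in none and is too close to call in 13; this pair is one of those counted.

Should a further pair of this class come up, what the gap is in the gas phase serves as the estimate in the conductor-like model of toluene, and 0.4 kcal/mol is what eight of ten keep within; against a gap's 0.2 kcal/mol, a barrier's own median move is 0.8 kcal/mol: twice as much or more; how true the continuum model is lies outside these numbers.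

Worked on this pair: a move of 0.4 kcal/mol, within the 0.4 kcal/mol that eight of ten keep; the trifluoromethoxy member has the lower barrier in the gas phase and in the conductor-like model of toluene alike: the order holds.

How often such an estimate holds was counted on some computed cases of the class; for further cases it may hold less often.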